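Picture yourself handed two drawings and nothing else. The forecaster thought at once of a four-membered arrangement of reacting atoms, and it reasoned that such an arrangement should be awkward both in geometry and in its electrons. Keep that thought in mind while we look at what is drawn.

The reactants are `CC(C)(N)C1C[CH:9]=[CH:8]1` and `O=[CH2:1]`, and the product is `CC(C)(N)C1C[CH:9]([CH:1]=O)[CH2:8]1`. What has to change between these pictures? C1-H1 breaks. C8-H1 forms. C9-C1 forms. The double bond C9-C8 drops to a single bond. The reacting atoms C1, H1, C8 and C9 make a ring of four at the transition state. The carbon that carries the amino group and two methyl groups is attached to the saturated ring carbon next to C8.

Now the reasoning toward the guesses. The forecaster reasoned that the hydrogen would have to bridge two carbons while the overlap between C1 and C9 was only beginning. It expected a high barrier for this step. The forecaster judged that the substituent on the ring should change this by only a small amount. How would the saddle point look? The forecaster pictured the bond from the carbonyl carbon to its hydrogen as stretched but not broken. It expected the new carbon-carbon bond to be long still, since it thought that the hydrogen transfer would run in front of the carbon-carbon bond formation. The forecaster assumed that the product would lie below the reactants. It reasoned that this should pull the saddle point toward the reactants, while the large intrinsic barrier should push it back, and it concluded that the transition state would be central.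

Turn now to the geometry at the saddle point. The calculation gives C8-H1 at 1.65 Å and C9-C1 at 1.75 Å and C1-H1 at 1.23 Å at the transition state. How far has each bond changed there? A word on the measure: the bond orders are of Wiberg's kind, in the IAO basis and the charges are IAO charges, at B3LYP-D3(BJ)/def2-SVP on the data set's geometries. On the carbon-carbon bond, the calculation gives a C9-C1 bond order of 0.64 at the transition state, and for the bond to hydrogen at the carbonyl carbon it gives a C1-H1 bond order of 0.63. On the two forming bonds: the bond order of C9-C1 at the transition state, 0.64, is larger than that of C8-H1, 0.22. In shares of the change: C9-C1 has made 64% of its change in bond order at the transition state, and C1-H1 has made 31% of its change in bond order. For the new bond to hydrogen: C8-H1 has made 24% of its change in bond order. So the guess that the hydrogen transfer would run in front of the carbon-carbon bond formation does not hold. Over all three: on average the three forming and breaking bonds stand at 40% of their change in bond order.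

How high is the climb? You need the convention for that: barriers are counted from the separate reactants, each as the data set optimised it on its own; unless something else is named they are given in electronic energy, in the gas phase, at B3LYP-D3/TZVP. The RGD1 data set reports no path followed from this saddle point at a DFT level; it assigned the saddle point to this reaction with a trained classifier; the energies, at B3LYP-D3/TZVP, are the set's own, and the bond orders and charges are ours, at B3LYP-D3(BJ)/def2-SVP on the set's geometries. For the forward direction the calculation gives a barrier of 44.0 kcal/mol in electronic energy at B3LYP-D3/TZVP in the gas phase (above the separate reactants, each as the data set optimised it on its own). Between the two sides it gives a reaction energy in electronic energy at B3LYP-D3/TZVP in the gas phase (between the molecules of the two sides, each as the data set optimised it on its own) that comes to -35.7 kcal/mol. For the way back it gives a reverse barrier in electronic energy at B3LYP-D3/TZVP in the gas phase (above the product as the data set optimised it on its own) that comes to 79.8 kcal/mol.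

Now go through the items one at a time with me. On the barrier: the blind forecast of 72.0 kcal/mol for the barrier in electronic energy at B3LYP-D3/TZVP in the gas phase (above the separate reactants, each as the data set optimised it on its own) was 28.0 kcal/mol too high. On the carbon-carbon distance: the blind forecast of 2.15 Å for C9-C1 at the transition state was 0.40 Å too long. On the breaking bond to hydrogen: the forecast of 1.45 Å for C1-H1 was 0.22 Å too long. On the place of the saddle point: the blind forecast that the transition state would be central does not hold: the saddle point is early.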